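Start from the groups on the reacting atoms in `C/[N:5]=[C:6](\C(F)(F)F)[O:7][c:2]1ccc(Cl)cc1>>C[N:5]([C:6](C(F)(F)F)=[O:7])[c:2]1ccc(Cl)cc1`. As drawn, from left to right, this step is a Chapman rearrangement.

Left side: an aryl imidate. C6 is double-bonded to N5, single-bonded to O7, and carries a trifluoromethyl group. N5 has a methyl group as its other substituent. O7 links C6 to C2, and C2 is a carbon of a benzene ring with a chlorine on the para carbon, straight across from C2. The two ring neighbours of C2 each bear a hydrogen, and C2 itself bears none. Right side: an amide, specifically a trifluoroacetamide. N5 now carries three carbons: the methyl carbon, C6 and C2, with the chloroaryl ring attached directly through C2. C6 is the carbonyl carbon, O7 is the carbonyl oxygen, and the trifluoromethyl group is the third substituent on C6.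

Note for later: reactant and product are neutral isomers with no formal charges on either side, one molecule in and one molecule out. The atom that changes partner is the ring carbon C2. C2-O7 breaks and C2-N5 forms as a new bond. O7-C6 rises to a double bond, and C6-N5 drops to a single bond.

Barriers are told in electronic energy, at B3LYP-D3(BJ)/def2-SVP; the structures are the gas-phase ones throughout, and a solvent model is laid on them in single-point calculations; barriers are heights above the reactant at its lowest located minimum. In the gas phase this step's barrier is 43.9 kcal/mol; in a conductor-like polarizable continuum model of toluene it is 42.7 kcal/mol: a change of -1.2 kcal/mol. Taking the 151 counted steps of the class together, the shift of the barrier has -1.1 kcal/mol as its median and -1.9 kcal/mol to -0.6 kcal/mol as the span of eight in ten; this step, itself counted, lies within that span. Where a further step of this class comes in, take 1.1 kcal/mol off the value in the gas phase, and the result estimates that step's barrier in the conductor-like model of toluene; the margin that goes with the estimate is 0.8 kcal/mol, the span's greatest distance from the median; the margin speaks of the shift alone and leaves open whether the continuum model is right; at 0.8 kcal/mol the margin is over half of the median's 1.1 kcal/mol: the rule says which way the barrier shifts rather than how far. On the present step 43.9 kcal/mol less 1.1 kcal/mol comes out at 42.8 kcal/mol, while the conductor-like model of toluene gives 42.7 kcal/mol; the gap, 0.1 kcal/mol, lies inside the margin; the barrier in the gas phase, left as it is, lies 1.2 kcal/mol from the value computed in the conductor-like model of toluene.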